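How much of the new bond has to be in place when this step crosses its barrier?

The step as drawn is `c1cncc(C2CC[C:4](=[O+:2][O-:5])CC2)c1>>c1cncc(C2CC[C:4]3(CC2)[O:5][O:2]3)c1`. As drawn, from left to right, this step is a closure of a carbonyl oxide to a dioxirane.

What do the structures ask for? On the left, a six-membered carbocycle holds one chain of three atoms: the ring carbon C4, then O2, then O5. C4 is doubly bonded to O2, which bears a formal positive charge, and O5 at the end of the chain bears a formal negative charge. On the right, these formal charges are gone and the chain has closed on itself. One bond forms, C4-O5, and C4-O2 drops to a single bond. The bond between the two oxygens is drawn single on both sides.

Which groups stand nearby? C4 carries only its two ring methylene neighbours. The pyridine ring sits on the carbon across the carbocycle, away from the chain, and none of its bonds change.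

How close has O5 come to C4 at the saddle point? The optimised structure has C4-O5 measuring 2.02 Å at the transition state, and the closed ring has C4-O5 measuring 1.40 Å at the product end of the path.

How much bonding does that distance carry, and how much of the double bond survives? The bond orders are of Wiberg's kind, in the IAO basis and the charges are IAO charges, at B3LYP-D3(BJ)/def2-SVP. The saddle point holds C4-O5 with a bond order of 0.35 at the transition state and C4-O2 with a bond order of 1.35. C4-O5 has covered 7% of the way to its product bond order.

Which end of the path does this structure stand nearer to? The transition state is early.

Does O5 hand over its negative charge on the way there? The calculation places -0.46 e on O5 at the reactant end of the path and -0.45 e on O5 at the transition state. What happens at the carbon that O5 is approaching? Its charge runs from 0.29 e on C4 at the reactant end of the path to 0.43 e on C4 at the transition state.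

Does anything stop between the open chain and the closed ring? The path runs in one stage.

How high is the climb to the saddle point? What follows is electronic energy with zero-point energy at ωB97M-V/def2-TZVP on geometries from B3LYP-D3(BJ)/def2-SVP in the gas phase, with each barrier counted from the minimum at the reactant end of the path, wherever nothing else is named. The closure has an 18.1 kcal/mol barrier at ωB97M-V/def2-TZVP//B3LYP-D3(BJ)/def2-SVP in the gas phase, in electronic energy with zero-point energy, above the minimum at the reactant end of the path.

And where does the step end, once the three-membered ring is shut? The two ends of the path are separated by a -25.3 kcal/mol reaction energy at ωB97M-V/def2-TZVP//B3LYP-D3(BJ)/def2-SVP in the gas phase, in electronic energy with zero-point energy, between the minima at the two ends of the path.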